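Study notes on one halogen swap. The diene `[CH2:4]=[CH:6][C:3](=[CH2:8])Br` carries bromine on C3, right beside its methylene end C8; C4 is the other end, joined to C6. The partner `[CH2:7]=[C:9](F)C(=O)OC` has the double bond C7-C9: C7 is a bare methylene end, and C9 carries both the ester group and fluorine. In the bromo member the partner is `[CH2:7]=[C:9](Br)C(=O)OC`, with bromine on C9 in place of fluorine, and that is the whole change. The fluoro member as drawn: `Br[C:3]([CH:6]=[CH2:4])=[CH2:8].COC(=O)[C:9](F)=[CH2:7]>>COC(=O)[C@:9]1(F)[CH2:8][C:3](Br)=[CH:6][CH2:4][CH2:7]1`. Two bonds form, C4-C7 and C8-C9, and a six-membered ring closes. C7-C9, C3-C8 and C4-C6 drop to single bonds, and C6-C3 rises to a double bond. The varied halogen sits directly on C9, an atom that gains a new bond.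

The forecaster reasoned that bromine on C9 would cost more repulsion than fluorine at the forming quaternary centre. The forecaster argued that fluorine should withdraw more by induction and keep the empty orbital of the partner low, and mistakenly held that bromine would donate more through its lone pairs, though fluorine is in fact the stronger π donor. The forecaster expected the change of C9 from planar to pyramidal to be eased for fluorine. The forecaster concluded that the fluoro member would have the lower barrier, and it guessed a definite size for the gap.

Conventions before any energy: barriers are counted from the separated molecules; unless something else is named they are given in electronic energy, in the gas phase, at ωB97M-V/def2-TZVP//B3LYP-D3(BJ)/def2-SVP. The members are compared by their exo transition states, and the endo ones are left out. Concerning the direction, the blind forecast that the fluoro member would have the lower barrier does not hold: the barrier in electronic energy above the separated molecules at ωB97M-V/def2-TZVP//B3LYP-D3(BJ)/def2-SVP in the gas phase for the fluoro member, 19.2 kcal/mol, is higher than that for the bromo member, 17.9 kcal/mol. The blind forecast of 1.5 kcal/mol for the gap by which the fluoro member would lie below the other, both barriers taken in electronic energy above the separated molecules at ωB97M-V/def2-TZVP//B3LYP-D3(BJ)/def2-SVP in the gas phase, came out 2.8 kcal/mol too large. With bromine in place of fluorine on C9, the barrier in electronic energy above the separated molecules at ωB97M-V/def2-TZVP//B3LYP-D3(BJ)/def2-SVP in the gas phase of the bromo member lies 1.3 kcal/mol below that of the fluoro member. A second pair of barriers comes with the geometries: the barrier in electronic energy above the separated molecules at B3LYP-D3(BJ)/def2-SVP in the gas phase for the fluoro member, 12.7 kcal/mol, is higher than that for the bromo member, 10.9 kcal/mol.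

Transition states next. The bond orders are of Wiberg's kind, in the IAO basis and the charges are IAO charges, at B3LYP-D3(BJ)/def2-SVP. For C9 the bond to ask about is C8-C9. C8-C9 at the transition state of the bromo member, 2.50 Å, is longer than that bond at the transition state of the fluoro member, 2.42 Å. At the methylene end of the partner the bond to ask about is C4-C7. C4-C7 at the transition state of the fluoro member, 2.13 Å, is longer than that bond at the transition state of the bromo member, 2.07 Å. Within the fluoro member, C4-C7 at the transition state of the fluoro member, 2.13 Å, is shorter than C8-C9, 2.42 Å. Within the bromo member, C4-C7 at the transition state of the bromo member, 2.07 Å, is shorter than C8-C9, 2.50 Å, and C4-C7 is further along than C8-C9 at the transition state of the bromo member. Along the path, the transition state is early in both members. At the end of the step, the reaction energy in electronic energy between the separate, relaxed molecules of the two sides at ωB97M-V/def2-TZVP//B3LYP-D3(BJ)/def2-SVP in the gas phase for the fluoro member, -50.0 kcal/mol, is higher than that for the bromo member, -51.5 kcal/mol.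

Now the charges. At the two ends of the diene, the two members are about the same in the charge on C4 and the charge on C8, all at the transition state. On C9, the atom that carries the halogen, the charge on C9 at the transition state of the fluoro member, 0.24 e, is more positive than that at the transition state of the bromo member, -0.12 e. On C7, the methylene end of the partner, the charge on C7 at the transition state of the bromo member, -0.25 e, is more positive than that at the transition state of the fluoro member, -0.29 e. Does the charge on C7 go along with the barrier here?

In this pair the lower barrier in electronic energy above the separated molecules at ωB97M-V/def2-TZVP//B3LYP-D3(BJ)/def2-SVP in the gas phase goes with the less negative charge on C7 at the transition state.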